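`CC[C@@:5]1(C2CC2)[CH2:9][C:4](=O)[O:1]1`

The bonds that change are C9-C4, C5-O1, C9-C5 and O1-C4, in the reaction `CC[C@@:5]1(C2CC2)[CH2:9][C:4](=O)[O:1]1>>CC[C:5](C1CC1)=[CH2:9].O=[C:4]=[O:1]`. Two of them, C9-C4 and C5-O1, break, and no bond forms between atoms that were apart: the other two are already there as single bonds and end up as double bonds.

Start with the reactant, `CC[C@@:5]1(C2CC2)[CH2:9][C:4](=O)[O:1]1`. It is a lactone with a four-membered ring. Going round that ring, O1 is the ring oxygen, C4 is the carbonyl carbon, C9 is a methylene carbon, and C5 is the carbon that carries an ethyl group and a cyclopropyl group. C5 is also the one stereocentre of the molecule.

Now cut the ring at its two marked bonds. Once C9-C4 breaks, the carbonyl carbon comes away from the methylene carbon. Once C5-O1 breaks, the ring oxygen comes away from the carbon with the two side groups. C4 is left with two oxygens, its carbonyl oxygen and O1, and O1-C4 rises to a double bond: that piece leaves as carbon dioxide, `O=C=O`. C5 and C9 stay joined, C9-C5 rises to a double bond, and the other product is the alkene `[CH2:9]=[C:5](CC)C1CC1`. The ethyl and cyclopropyl groups stay on C5. The three-membered ring comes through untouched, with none of its bonds among those that change. C5 is no stereocentre in the product: it is a carbon of the double bond. So one molecule goes in and two come out, in one reaction step. How high is the barrier of that step?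

No structure was relaxed in a solvent: each number there rests on single points at the gas-phase geometries and is set against the gas phase; energies are electronic, at B3LYP-D3(BJ)/def2-SVP, the barrier counted from the minimum at the reactant end of the path; 0.5 kcal/mol or less counts as about the same. For this step the calculation gives a barrier of 29.9 kcal/mol in the gas phase. Acetonitrile lowers the barrier by 6.4 kcal/mol in the conductor-like model and lowers it by 5.6 kcal/mol in SMD. Toluene lowers the barrier by 3.4 kcal/mol in the conductor-like model and lowers it by 2.7 kcal/mol in SMD. Of the two solvents in the conductor-like model, acetonitrile gives the lower barrier, by 3.0 kcal/mol. The charges are IAO charges. The labelled atoms are, as drawn in the reactant, the ring oxygen O1, the carbonyl carbon C4, the substituted carbon C5 and the methylene carbon C9: C9-C4 and C5-O1 break at them, while C9-C5 and O1-C4 each rise to a double bond. At the transition state the labelled atoms bear 0.28 e more charge, signs aside, than at the reactant end of the path. In every 100 steps computed alike whose labelled atoms bear over 0.10 e more charge, signs aside, at the transition state, acetonitrile in the conductor-like model lowers the barrier in 64, raises it in 16 and leaves it about the same in 20: this step belongs to the 64 with the lower barrier; in SMD acetonitrile lowers this step's barrier.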